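The forecaster thought at once of a hetero Diels-Alder cycloaddition when it saw the two structures, so let us put them on the board as it saw them: `CO[c:8]1[cH:7][cH:5]o[cH:2]1.C1CC1[CH:6]=[O:9]>>CO[C:8]1=[CH:7][C@H:5]2O[C@@H:2]1[C@@H:6](C1CC1)[O:9]2`. To fix the names, partner A is `CO[c:8]1[cH:7][cH:5]o[cH:2]1`, which bears C2, C5, C7 and C8, and partner B is `[O:9]=[CH:6]C1CC1`, which bears C6 and O9.

What the drawing tells us is plain enough. C2-C6 forms and C5-O9 forms, and the reacting atoms C2, C8, C7, C5, O9 and C6 make up a ring of six atoms at the endo transition state. The methoxy group stands on C8, next to C2. The ring oxygen of partner A ends up as a bridge between C2 and C5 in the product.

Now the reasoning from the structures alone. The forecaster reasoned that the methoxy group on C8 would make C2 the nucleophilic end of the diene, and that C6 would be the electrophilic end of the carbonyl group. It expected charge to flow from the furan into the aldehyde, and it expected this flow to push the carbon-carbon bond along. The carbon-oxygen bond was expected to stay long at the saddle point, since the forecaster judged C5 to be the less nucleophilic terminus. For the barrier, the forecaster argued that the furan would have to give up the stabilisation of its ring, and that an uncatalysed aldehyde should be a poor partner. It expected a further penalty in free energy from bringing two molecules into one. Averaging an advanced bond and a long one, the forecaster concluded that the transition state should lie midway between the two sides.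

So much for the view without a computer; we turn to the optimised saddle point, beginning with geometry. The carbon-carbon contact comes out with C2-C6 at 1.85 Å at the transition state. The forecast of 2.05 Å for C2-C6 was 0.20 Å too long. For scale, the path ends with C2-C6 at 1.57 Å at the product end of the path. The other new contact is the one to oxygen, and the saddle point has C5-O9 at 2.04 Å at the transition state. On that distance, the forecast of 2.45 Å for C5-O9 was 0.41 Å too long.

How far have the bonds come? A word on conventions before we answer: the bond orders are of Wiberg's kind, in the IAO basis and the charges are IAO charges. By that measure C2-C6 has covered 64% of the way to its product bond order at the transition state, and C5-O9 has covered 38% of the way to its product bond order. The average is the next thing to write down: the two forming bonds have made 51% of their change in bond order on average. As for where the saddle point lies, the blind forecast that the transition state would be central holds: this is a central transition state. We also note the charge that has moved: partner A has given up 0.31 e of charge at the transition state.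

Then the energies, and again the convention goes on the board once: energies are given in free energy (low modes after Grimme, 1 atm) at B3LYP-D3(BJ)/def2-SVP in the gas phase, unless something else is named, and a barrier is counted from the separated molecules. We can split the electronic part between the partners: the 28.5 kcal/mol of electronic energy to distort partner A, the 21.8 kcal/mol of electronic energy to distort partner B and the electronic interaction energy of -28.7 kcal/mol between them add up to the barrier of 21.6 kcal/mol in electronic energy above the separated molecules at B3LYP-D3(BJ)/def2-SVP in the gas phase. What we really want is the free energy of activation, and the calculation gives a barrier of 36.9 kcal/mol in free energy (low modes after Grimme, 1 atm) above the separated molecules at B3LYP-D3(BJ)/def2-SVP in the gas phase. The blind forecast of 30.0 kcal/mol for the barrier in free energy (low modes after Grimme, 1 atm) above the separated molecules at B3LYP-D3(BJ)/def2-SVP in the gas phase was 6.9 kcal/mol too low.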